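In `C[C-:4]=[N+:5]=[C:1](N)[CH:2](N)[CH2:7]C>>C/[C:4](=[N:5]/[C:1](N)=[CH:2]/N)[CH2:7]C`, the bond to make is C7-C4 and the bond to break is C7-C2. Sorted by what happens to the bonds, this step stands with steps that start from one molecule, from a public data set, recomputed alike, in which likewise a carbon-carbon bond forms, a carbon-carbon bond breaks, a carbon-carbon single bond becomes a double bond and a carbon-nitrogen double bond becomes a single bond. Membership goes by the changing bonds and by which of them share an atom, not by what else the molecule bears; the largest member has 9 non-hydrogen atoms. Read as a drawing, this is one open-chain molecule turning into an isomer. The reactant carries two formal charges on neighbouring atoms: minus on C4 and plus on N5. N5 has a double bond to C4 and a double bond to C1, and the chain runs on from C1 to C2 through a single bond. Besides N5, C4 bears a methyl group and nothing else. C1 bears an amino group. C2 bears a second amino group, one hydrogen and the methylene carbon C7, and C7 with its methyl group makes up an ethyl group on C2. C4 and C2 stand at the two ends of the chain, with N5 and C1 between them. In the step the ethyl group leaves C2 and lands on C4, through C7 as the atom that changes partners. C1-C2 rises to a double bond and C1-N5 drops to a single bond. New in the product are an ethyl group on C4 and a carbon-carbon double bond with an amino group at each end, and neither C4 nor N5 carries a formal charge.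

Counted from the minimum at the reactant end of the path: electronic energies, gas phase, geometries from B3LYP-D3(BJ)/def2-SVP throughout. The barrier of this step: 47.9 kcal/mol at B3LYP-D3(BJ)/def2-SVP; 51.2 kcal/mol at ωB97M-V/def2-TZVP; the move, +3.3 kcal/mol. In its class, 38 steps computed alike, the same change comes to +0.7 kcal/mol in the median and to between -3.6 kcal/mol and +3.0 kcal/mol in eight of ten: this step lies over the upper end of that span. A median move of +0.7 kcal/mol is less than the scatter around it: the allowance counts for more than the median; for a next step of this class computed alike, add the class's median to its barrier at B3LYP-D3(BJ)/def2-SVP and allow 4.3 kcal/mol either way for the barrier at ωB97M-V/def2-TZVP: it held in eight of ten or more of these steps. Taken as it is, this step's barrier at B3LYP-D3(BJ)/def2-SVP misses the one at ωB97M-V/def2-TZVP by 3.3 kcal/mol; with the median added the sum reads 48.6 kcal/mol and misses by 2.6 kcal/mol: within the allowance; the allowance is the longer of the span's two sides from the median, so a step beyond the end nearer the median can still lie within the allowance. This step is one of the 38 steps counted.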